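The forecaster could see two drawn molecules, the ring they close to, and which bonds change. It could see no length, no energy and no charge from any calculation. The whole step is `CC(=O)[N-:2][N+:8](C)=[CH2:9].C[CH:4]=[CH2:6]>>CC(=O)[N:2]1[N:8](C)[CH2:9][CH2:6][C@@H:4]1C`, and partner A is `[CH2:9]=[N+:8](C)[N-:2]C(C)=O`, which bears N2, N8 and C9, and partner B is `[CH2:6]=[CH:4]C`, which bears C4 and C6.

What do the drawings alone say? In partner A the formally negative N2 bears an acetyl group and is bonded to the formally positive N8, which bears a methyl group and is doubly bonded to the methylene carbon C9. In partner B the methylene carbon C6 is doubly bonded to C4, and C4 bears a methyl group. C9-C6 forms and N2-C4 forms. The product `CC(=O)N1[C@@H](C)CCN1C` therefore holds a ring of five atoms.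

How long would the two new bonds be at the saddle point? The forecaster reasoned that C9 is the electrophilic end of its molecule and that C6 is the more nucleophilic and more open end of the alkene. The forecaster thought that the acetyl group spreads out the negative charge on N2 and damps its nucleophilic character. It reasoned that the methyl group on C4 would add resistance on that side. From this the forecaster expected the carbon-carbon contact to be the shorter of the two and the nitrogen-carbon contact the longer.

How high would the barrier be, and where on the path would its top lie? The forecaster judged the alkene to be unactivated and its partner to be a tame one, so that the orbital match should be only fair. It reasoned that counting from the complex would add the cost of breaking up that association. The forecaster concluded that both new bonds would still be short of complete at the saddle point, so it expected a central transition state.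

Now the optimised structure, starting with the carbon-carbon contact. The endo saddle point has a C9-C6 distance of 2.21 Å at the transition state, and the forecast of 2.15 Å for C9-C6 came out 0.06 Å too short, which counts as a hit.

Next comes the contact from nitrogen to carbon. Here the geometry shows an N2-C4 distance of 2.34 Å. The forecast of 2.40 Å for N2-C4 came out 0.06 Å too long, which counts as a hit.

How far has each bond come by then? A convention is needed for that: the bond orders are of Wiberg's kind, in the IAO basis and the charges are IAO charges, at B3LYP-D3(BJ)/def2-SVP. By this count C9-C6 has made 36% of its change in bond order at the transition state, and N2-C4 has made 26% of its change in bond order. In the calculation the two forming bonds have made 31% of their change in bond order on average. On the place of the saddle point along the path, the blind forecast that the transition state would be central does not hold: the transition state is early.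

What does the climb cost? One more convention belongs here: unless something else is named, an energy here is an electronic energy at ωB97M-V/def2-TZVP on geometries from B3LYP-D3(BJ)/def2-SVP in the gas phase, and a barrier is counted from the complex of the two partners. The functional matters for the answer: keeping the structures of the saddle point and of the minima on both sides as B3LYP-D3(BJ)/def2-SVP gave them, the barrier in electronic energy above the complex of the two partners in the gas phase is 9.4 kcal/mol at B3LYP-D3(BJ)/def2-SVP, 9.3 kcal/mol at B3LYP-D3(BJ)/6-31G(d), 11.4 kcal/mol at M06-2X/6-31G(d), 7.7 kcal/mol at PBE0-D3(BJ)/def2-SVP and 12.8 kcal/mol at ωB97M-V/def2-TZVP. For the height of the climb, the blind forecast of 20.0 kcal/mol for the barrier in electronic energy above the complex of the two partners at ωB97M-V/def2-TZVP//B3LYP-D3(BJ)/def2-SVP in the gas phase came out 7.2 kcal/mol too high.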